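`C/[N:1]=[CH:2]/[CH:7]=[C:9](/c1cccc(F)c1)[O:8][C:3](C)=O>>C[N:1](/[CH:2]=[CH:7]\[C:9](c1cccc(F)c1)=[O:8])[C:3](C)=O`

`C/[N:1]=[CH:2]/[CH:7]=[C:9](/C(F)F)[O:8][C:3](C)=O>>C[N:1](/[CH:2]=[CH:7]\[C:9](C(F)F)=[O:8])[C:3](C)=O`

The two reactions drawn here belong to one class: read from left to right, each is a 1,5-shift of an acyl group from oxygen to nitrogen.

The 3-fluorophenyl member and the difluoromethyl member share one chain of atoms, running N1, C2, C7, C9, O8, with a methyl group on N1 and an acetyl group on O8. Each reactant has an imine at one end of the chain, where a double bond joins N1 and C2, and an enol acetate at the other, where a double bond joins C7 and C9 and O8 stands on C9. C3 is the carbonyl carbon of the acetyl group. In both reactions N1-C3 forms and O8-C3 breaks. The drawing also redistributes the double bonds of the chain: N1-C2 drops to a single bond, C7-C9 drops to a single bond, C2-C7 rises to a double bond and C9-O8 rises to a double bond. The one group that differs stands on C9. In the 3-fluorophenyl member, C9 carries a phenyl ring with one fluorine, bonded through a ring carbon; in the difluoromethyl member, it carries a carbon with two fluorines and one hydrogen. C9 itself forms and breaks no bond as drawn, and it lies next to O8, the atom whose bond to C3 breaks. Each product is an amide at N1, whose nitrogen carries the methyl group, the acetyl group and C2, and a ketone at C9, with the C2-C7 double bond linking the two ends.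

One set of geometries, from B3LYP-D3(BJ)/def2-SVP, serves both levels; every barrier below is an electronic energy in the gas phase; no lower barrier is named where the two lie within 1.0 kcal/mol; the two barriers have one kind of zero: the reactant at its lowest located minimum. At B3LYP-D3(BJ)/def2-SVP the calculation gives 7.5 kcal/mol for the 3-fluorophenyl member and 9.3 kcal/mol for the difluoromethyl member, a gap of 1.8 kcal/mol with the 3-fluorophenyl member as the lower. For the 3-fluorophenyl member the barrier at ωB97M-V/def2-TZVP is 10.6 kcal/mol, for the difluoromethyl member it is 11.9 kcal/mol, a gap of 1.3 kcal/mol with the 3-fluorophenyl member as the lower. From B3LYP-D3(BJ)/def2-SVP to ωB97M-V/def2-TZVP the 3-fluorophenyl member's barrier moves by +3.1 kcal/mol and the difluoromethyl member's by +2.6 kcal/mol; taken as the difluoromethyl member's barrier less the 3-fluorophenyl member's, the gap is +1.8 kcal/mol at B3LYP-D3(BJ)/def2-SVP and +1.3 kcal/mol at ωB97M-V/def2-TZVP, a move of 0.5 kcal/mol. Among 171 counted pairs that 150 reactions of the class form, barriers move by 2.8 kcal/mol in the median, gaps by 0.5 kcal/mol, each taken without its sign; in eight of ten pairs the gap moves by 1.2 kcal/mol at most; the order that is called at B3LYP-D3(BJ)/def2-SVP, in 104 pairs, stands at ωB97M-V/def2-TZVP in 94, is turned round in none and is too close to call in 10; the count holds this pair too. If a further pair of this class is in question, what the gap is at B3LYP-D3(BJ)/def2-SVP serves as the estimate at ωB97M-V/def2-TZVP, and 1.2 kcal/mol is what eight of ten keep within; the barriers themselves move at least twice as far: 2.8 kcal/mol in the median against 0.5 kcal/mol; what is counted is how the change of level carries through a pair, not the error of either level. With 0.5 kcal/mol, the move of this pair's gap lies within the 1.2 kcal/mol that eight of ten keep; and the order stands: the lower barrier is the 3-fluorophenyl member's at B3LYP-D3(BJ)/def2-SVP and at ωB97M-V/def2-TZVP.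

How often such an estimate holds was counted on some computed cases of the class; for further cases it may hold less often.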